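The bonds to be made and broken are read from the labelled reaction `CS(=O)(=O)[C-:7]([N+:6](C)=[CH2:8])[C:1](C)=[O:4]>>CS(=O)(=O)[C:7]1=[C:1](C)[O:4][CH2:8][N:6]1C`. The step drawn here, read from left to right, is a ring closure of an acyl azomethine ylide to a 4-oxazoline. One new bond appears on the product side, C8-O4, and it joins the methylene carbon C8 to the carbonyl oxygen O4. No bond between labelled atoms is lost outright: the remaining changes are changes of drawn order. N6-C8 drops to a single bond, C1-O4 drops to a single bond, and C7-C1 rises to a double bond. The molecule on the left is an open chain with two formal charges. C7 bears the negative charge and has three partners: the methylsulfonyl group, N6 and C1. N6 bears the positive charge, a methyl group and the double bond to C8, which carries two hydrogens. C1 carries a methyl group and the double bond to O4. The molecule on the right has no formal charges and holds a five-membered ring. Its ring is made of C7, C1, O4, C8 and N6. The ring double bond C7-C1 has the methylsulfonyl group at one end and a methyl group at the other. The comparison is of electronic energies in the gas phase; the two levels differ in how the energy is computed, not in the structures: the geometries are those of B3LYP-D3(BJ)/def2-SVP; a reaction energy is the difference between the reactant and the product, each at its lowest located minimum. For this step the calculation gives a reaction energy of -17.4 kcal/mol at M06-2X/def2-TZVP and of -18.0 kcal/mol at ωB97M-V/def2-TZVP, a shift of -0.6 kcal/mol. Within the class, over 55 counted steps, the median shift is -1.2 kcal/mol and eight of ten fall between -1.5 kcal/mol and -0.7 kcal/mol; this step, one of those counted, lies over that span. With a further step of this class in hand, its reaction energy at M06-2X/def2-TZVP less 1.2 kcal/mol stands for the one at ωB97M-V/def2-TZVP, usually to within 0.5 kcal/mol (how far that span reaches from its median); the margin tells how well the one level can stand in for the other in this class, not how accurate either is. On this step: -17.4 kcal/mol less 1.2 kcal/mol gives -18.6 kcal/mol, against -18.0 kcal/mol at ωB97M-V/def2-TZVP, a gap of 0.6 kcal/mol, outside the margin; taken over unchanged, the value at M06-2X/def2-TZVP would lie just as far, 0.6 kcal/mol, from the one at ωB97M-V/def2-TZVP.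

How often such an estimate holds was counted on some computed cases of the class; for further cases it may hold less often.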